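The reaction as drawn, `[H]/N=[CH:7]\[C@@:8]1(C)[C:9](=O)[N:3]1C>>[H]/N=[CH:7]\[N:3](C)[C:8](C)=[C:9]=O`, starts from a three-membered lactam: C8, C9 and N3 make up the ring, the carbonyl carbon C9 carries its oxygen, the ring nitrogen N3 carries a methyl group, and the quaternary carbon C8 carries a methyl group and the imine carbon C7, whose nitrogen bears one hydrogen. The steps of one class all share one pattern of changing bonds between the same elements; in this step a carbon-nitrogen bond forms, a carbon-carbon bond breaks, a carbon-nitrogen bond breaks and a carbon-carbon single bond becomes a double bond; the members are steps that start from one molecule, taken from two public data sets and computed anew. The sorting looks at the changing bonds and at which of them share an atom, at nothing beyond in the molecule; the members hold up to 10 non-hydrogen atoms. C8-C7, the link between the quaternary ring carbon and the imine carbon, breaks. N3-C9, the amide link inside the ring, breaks too, and this opens the three-membered ring. N3-C7 forms between the ring nitrogen and the imine carbon. C8-C9 rises to a double bond. At the saddle point the reacting atoms N3, C7, C8 and C9 form a ring of four atoms. The product is an open chain with two new units. One is a ketene end, in which C9 bears C8 and the oxygen, each by a double bond, and C8 bears its methyl group and N3. The other is a formamidine unit, in which C7 bears its hydrogen, its imine nitrogen and N3, and N3 bears its methyl group, C7 and C8. The geometries come from B3LYP-D3(BJ)/def2-SVP; the barriers, electronic energies in the gas phase, count from the minimum at the reactant end of the path. This step's barrier is 65.5 kcal/mol at B3LYP-D3(BJ)/def2-SVP and 64.9 kcal/mol at ωB97M-V/def2-TZVP: it moves by -0.6 kcal/mol. In its class, 419 steps computed alike, the same change comes to +3.8 kcal/mol in the median and to between +0.7 kcal/mol and +7.7 kcal/mol in eight of ten: this step lies under the lower end of that span. The class moves by +3.8 kcal/mol in the median, by less than its allowance; on a single step the median may help or not; the barrier at ωB97M-V/def2-TZVP of a next step computed alike is estimated by its barrier at B3LYP-D3(BJ)/def2-SVP with the class's median added, give or take 3.9 kcal/mol: in the class itself that held for eight of ten or more of the steps. This step itself: 65.5 kcal/mol at B3LYP-D3(BJ)/def2-SVP against 64.9 kcal/mol at ωB97M-V/def2-TZVP, 0.6 kcal/mol apart; with the median added 69.3 kcal/mol, 4.4 kcal/mol apart: outside the allowance; on this step the median added makes the miss larger, not smaller. This step belongs to the 419 steps counted.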